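`CCOC(=O)[C:11]1=[CH:1][C@@H:4]2[C:10](C(F)(F)F)=[CH:5][C@H:6]1[C:7](=O)[O:9]2`

Two bridgehead carbons, C4 and C6, define this bicyclic lactone. C4 holds the ring oxygen O9 and stands next to C10, which bears the trifluoromethyl group. C6 holds the carbonyl carbon C7 and stands next to C11, which bears the ethyl ester group. Three bridges join the bridgeheads: C7 with O9, C1 with C11 through a double bond, and C5 with C10 through a double bond. The step as drawn is `CCOC(=O)[C:11]1=[CH:1][C@@H:4]2[C:10](C(F)(F)F)=[CH:5][C@H:6]1[C:7](=O)[O:9]2>>O=[C:7]=[O:9].CCOC(=O)[c:11]1[cH:6][cH:5][c:10](C(F)(F)F)[cH:4][cH:1]1`. As drawn, from left to right, this step is a retro-Diels-Alder loss of carbon dioxide from the bicyclic adduct of a 2-pyrone and an alkyne. Two bonds break, C6-C7 and C4-O9. C7 and O9 leave as carbon dioxide, where O9-C7 gains double-bond character. The six remaining ring carbons end as a benzene ring, with the ester group and the trifluoromethyl group para to each other.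

How high is the saddle point between these structures? And which of the numbers that describe one saddle point is meant by "the barrier"? A convention is needed before any energy is named. Barriers are counted from the reactant at its lowest located minimum; unless something else is named they are given in electronic energy, in the gas phase, at ωB97M-V/def2-TZVP//B3LYP-D3(BJ)/def2-SVP. The bare electronic energy puts the saddle point at a 20.4 kcal/mol barrier in electronic energy above the reactant at its lowest located minimum at ωB97M-V/def2-TZVP//B3LYP-D3(BJ)/def2-SVP in the gas phase.

Zero-point energy is the vibrational energy that a molecule keeps even at absolute zero. With that term included, the step has an 18.6 kcal/mol barrier in electronic energy with zero-point energy above the reactant at its lowest located minimum at ωB97M-V/def2-TZVP//B3LYP-D3(BJ)/def2-SVP in the gas phase. Read as a shift, going from electronic energy to electronic energy with zero-point energy at B3LYP-D3(BJ)/def2-SVP in the gas phase lowers the barrier, counted from the reactant at its lowest located minimum, by 1.8 kcal/mol. Enthalpy is the next kind of energy, and its count yields an 18.7 kcal/mol barrier in enthalpy above the reactant at its lowest located minimum at ωB97M-V/def2-TZVP//B3LYP-D3(BJ)/def2-SVP in the gas phase. In the same manner, going from electronic energy to enthalpy at B3LYP-D3(BJ)/def2-SVP in the gas phase lowers the barrier, counted from the reactant at its lowest located minimum, by 1.7 kcal/mol.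

Free energy comes next, in its harmonic form. This form gives an 18.3 kcal/mol barrier in free energy (harmonic, 1 atm) above the reactant at its lowest located minimum at ωB97M-V/def2-TZVP//B3LYP-D3(BJ)/def2-SVP in the gas phase. Expressed as a shift, going from electronic energy to free energy (harmonic, 1 atm) at B3LYP-D3(BJ)/def2-SVP in the gas phase lowers the barrier, counted from the reactant at its lowest located minimum, by 2.1 kcal/mol. What becomes of that figure when the low modes receive their own treatment? The calculation then arrives at an 18.4 kcal/mol barrier in free energy (low modes after Grimme, 1 atm) above the reactant at its lowest located minimum at ωB97M-V/def2-TZVP//B3LYP-D3(BJ)/def2-SVP in the gas phase. As a shift, going from electronic energy to free energy (low modes after Grimme, 1 atm) at B3LYP-D3(BJ)/def2-SVP in the gas phase lowers the barrier, counted from the reactant at its lowest located minimum, by 2.0 kcal/mol. What does the standard state do? The harmonic treatment comes to an 18.3 kcal/mol barrier in free energy (harmonic, 1 M) above the reactant at its lowest located minimum at ωB97M-V/def2-TZVP//B3LYP-D3(BJ)/def2-SVP in the gas phase. The treatment of the low modes comes to an 18.4 kcal/mol barrier in free energy (low modes after Grimme, 1 M) above the reactant at its lowest located minimum at ωB97M-V/def2-TZVP//B3LYP-D3(BJ)/def2-SVP in the gas phase.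

From where is the count made? The reactant is one molecule, and its path starts at a minimum of its own. Counting from that end of the path gives a 20.4 kcal/mol barrier in electronic energy above the minimum at the reactant end of the path at ωB97M-V/def2-TZVP//B3LYP-D3(BJ)/def2-SVP in the gas phase.

Where does the step lead? The step ends with a reaction energy of -53.7 kcal/mol in electronic energy between the minima at the two ends of the path at B3LYP-D3(BJ)/def2-SVP in the gas phase. The calculation also finds a reaction energy of -48.5 kcal/mol in electronic energy between the minima at the two ends of the path at ωB97M-V/def2-TZVP//B3LYP-D3(BJ)/def2-SVP in the gas phase.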